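The case turns on two small molecules and on how they can join. In the nitrone `CC[N+:6](=[CH2:8])[O-:5]`, N6 carries an ethyl group and a formal positive charge, O5 carries a formal negative charge, and C8 is a methylene end doubly bonded to N6. In the alkyne `C1COC(C[C:7]#[CH:2])O1`, C2 is the terminal carbon and bears a hydrogen, while C7 bears a methylene group that leads to a five-membered ring with two oxygen atoms. The two alkyne carbons thus differ in what they carry, and the two ends of the nitrone differ in element.

A ring can close in two ways. In the substituted carbon at carbon path, drawn as `CC[N+:6](=[CH2:8])[O-:5].C1COC(C[C:7]#[CH:2])O1>>CC[N:6]1[CH2:8][C:7](CC2OCCO2)=[CH:2][O:5]1`, C8-C7 forms and O5-C2 forms: the substituted alkyne carbon bonds to the carbon end of the nitrone. In the substituted carbon at oxygen path, drawn as `CC[N+:6](=[CH2:8])[O-:5].C1COC(C[C:7]#[CH:2])O1>>CC[N:6]1[CH2:8][CH:2]=[C:7](CC2OCCO2)[O:5]1`, C8-C2 forms and O5-C7 forms: the substituted alkyne carbon bonds to the oxygen end. Both products hold a five-membered ring of N6, O5, C8, C2 and C7, and in both C8-N6 drops to a single bond and C2-C7 drops from a triple to a double bond. The same five atoms make up each ring; what differs is their sequence.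

What is open can be put as questions. How long are the new bonds at each transition state, and how far have they come? How high is each barrier, and which path has the lower one? What else sets the two paths apart?

Take the substituted carbon at carbon path. The optimised saddle point, where the reacting atoms form a ring of five, has C8-C7 at 2.19 Å and O5-C2 at 2.12 Å at the transition state of the substituted carbon at carbon path. Gauging progress along each bond requires a measure: by bond order is meant the Wiberg bond order in the IAO basis, at B3LYP-D3(BJ)/def2-SVP. C8-C7 stands at 34% of its change in bond order at the transition state of the substituted carbon at carbon path, and O5-C2 stands at 29% of its change in bond order. Comparing this pair, at the transition state of the substituted carbon at carbon path, C8-C7 and O5-C2 are about equally far along.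

Turning to the substituted carbon at oxygen path, the reacting atoms again form a ring of five, and the optimised structure has C8-C2 at 2.15 Å and O5-C7 at 2.19 Å at the transition state of the substituted carbon at oxygen path. C8-C2 stands at 36% of its change in bond order, and O5-C7 stands at 27% of its change in bond order. Along the reaction coordinate, the transition state is early in both paths.

The heights come next: here the level is ωB97M-V/def2-TZVP//B3LYP-D3(BJ)/def2-SVP in the gas phase, energies are told in electronic energy and a barrier is measured from the separated molecules, save where something else is named. Set side by side, from the substituted carbon at carbon path to the substituted carbon at oxygen path the barrier in electronic energy above the separated molecules at ωB97M-V/def2-TZVP//B3LYP-D3(BJ)/def2-SVP in the gas phase goes down by 2.2 kcal/mol, from 13.4 kcal/mol to 11.2 kcal/mol. With these two barriers in hand, the substituted carbon at oxygen path is favoured over the substituted carbon at carbon path, of the paths computed.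

The two products remain to be compared, each a five-membered ring with the substituted carbon bound to a different partner. For these two sides of the reaction, the reaction energy in electronic energy between the separate, relaxed molecules of the two sides at ωB97M-V/def2-TZVP//B3LYP-D3(BJ)/def2-SVP in the gas phase on the substituted carbon at carbon path, -49.1 kcal/mol, is higher than that on the substituted carbon at oxygen path, -51.8 kcal/mol. A last comparison concerns the method behind the geometries, and how far the gap hangs on the method is open to inspection here: the barrier in electronic energy above the separated molecules at B3LYP-D3(BJ)/def2-SVP in the gas phase on the substituted carbon at carbon path, 7.7 kcal/mol, is higher than that on the substituted carbon at oxygen path, 5.3 kcal/mol.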